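Let us read the two molecules as drawn before anything else. The diene `[CH2:7]=[CH:4]/[CH:8]=[CH:9]/C` carries a methyl group on C9, while its other end, C7, is a plain methylene. The partner `O=C1[CH:3]=[CH:5]C(=O)C(F)=C1` is a six-membered ring with two carbonyl groups. C5 and C3 are joined by a double bond, and each of them sits next to one of the carbonyl carbons. The fluorine stands on the ring's other double bond, on the carbon beside the carbonyl that adjoins C5.

What has to happen to reach `C[C@H:9]1[CH:8]=[CH:4][CH2:7][C@@H:5]2C(=O)C(F)=CC(=O)[C@@H:3]21`? Two bonds form: C7-C5 forms and C9-C3 forms. C7-C4, C8-C9 and C5-C3 each drop to a single bond, and C4-C8 rises to a double bond. At the saddle point the reacting atoms form a ring of six atoms, and its shape is exo.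

Now you need an energy, and an energy needs a convention: energies are given in electronic energy at B3LYP-D3(BJ)/def2-SVP in the gas phase, unless something else is named, and a barrier is counted from the separated molecules. The saddle point and the minima on both sides were optimised there; every other level is a single point on those structures. How much does the barrier of this one step differ when you change the level? And which way does each change go?

Take the shifts in turn. In electronic energy in the gas phase, the change from B3LYP-D3(BJ)/def2-SVP to B3LYP/def2-SVP//B3LYP-D3(BJ)/def2-SVP raises the barrier, counted from the separated molecules, by 11.8 kcal/mol. With the other small basis set, in electronic energy in the gas phase, the change from B3LYP-D3(BJ)/def2-SVP to B3LYP/6-31G(d)//B3LYP-D3(BJ)/def2-SVP raises the barrier, counted from the separated molecules, by 11.4 kcal/mol (this shift includes the effect of dropping the dispersion correction). Next comes a different functional: in electronic energy in the gas phase, the change from B3LYP-D3(BJ)/def2-SVP to PBE0-D3(BJ)/def2-SVP//B3LYP-D3(BJ)/def2-SVP lowers the barrier, counted from the separated molecules, by 2.3 kcal/mol. And for the remaining level, in electronic energy in the gas phase, the change from B3LYP-D3(BJ)/def2-SVP to ωB97M-V/def2-TZVP//B3LYP-D3(BJ)/def2-SVP raises the barrier, counted from the separated molecules, by 7.5 kcal/mol.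

How high are the barriers themselves? At the geometry's own level the calculation finds a barrier of 7.0 kcal/mol in electronic energy above the separated molecules at B3LYP-D3(BJ)/def2-SVP in the gas phase. The single points then yield a barrier of 18.7 kcal/mol in electronic energy above the separated molecules at B3LYP/def2-SVP//B3LYP-D3(BJ)/def2-SVP in the gas phase. Beside it stands a barrier of 18.4 kcal/mol in electronic energy above the separated molecules at B3LYP/6-31G(d)//B3LYP-D3(BJ)/def2-SVP in the gas phase. The fourth value is a barrier of 4.7 kcal/mol in electronic energy above the separated molecules at PBE0-D3(BJ)/def2-SVP//B3LYP-D3(BJ)/def2-SVP in the gas phase. The list closes with a barrier of 14.5 kcal/mol in electronic energy above the separated molecules at ωB97M-V/def2-TZVP//B3LYP-D3(BJ)/def2-SVP in the gas phase.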